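How high is the barrier of this step, and how far does the number differ from one level of theory to another?

Let us start with the bonds that have to be made and broken in `[CH3:5][OH:3].COC[C:9](c1ccccc1Cl)=[O:7]>>[CH2:5]=[O:3].COC[C@@H:9](c1ccccc1Cl)[OH:7]`. Two bonds form, H5-C9 and H3-O7, and two break, H5-C5 and O3-H3. Read the labels slowly: H5 leaves C5 and ends on C9, while H3 leaves O3 and ends on O7. C5-O3 rises to a double bond, and C9-O7 drops to a single bond. C9 is the carbon that carries the methoxymethyl group and the chlorinated benzene ring; in the product it also carries H5, and O7 carries the former H3. The step drawn here, read from left to right, is an uncatalysed transfer of two hydrogens from an alcohol to a carbonyl group.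

Now to the number you asked about. The saddle point and the minima on both sides were optimised at B3LYP-D3(BJ)/def2-SVP in gas phase, and that is the geometry's own level. The other two levels, B3LYP/6-31G(d) and B3LYP-D3(BJ)/def2-TZVP, are single points on those same structures. So two questions stand open. What does going from the geometry's own level to each of the other two do to the barrier? And how high is the barrier at each of the three levels? One convention comes in here: unless something else is named, an energy here is an electronic energy at B3LYP-D3(BJ)/def2-SVP in the gas phase, and a barrier is counted from the separated molecules.

Take the shifts one level at a time. Going from B3LYP-D3(BJ)/def2-SVP to B3LYP/6-31G(d)//B3LYP-D3(BJ)/def2-SVP, in electronic energy in the gas phase, raises the barrier, counted from the separated molecules, by 9.0 kcal/mol. Now the second of the other levels: going from B3LYP-D3(BJ)/def2-SVP to B3LYP-D3(BJ)/def2-TZVP//B3LYP-D3(BJ)/def2-SVP, in electronic energy in the gas phase, raises the barrier, counted from the separated molecules, by 5.8 kcal/mol.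

With the shifts in hand, we can turn to the barriers themselves, with the geometry's own level at the head and the other two in the sequence we just used. Keeping the structures of the saddle point and of the minima on both sides as B3LYP-D3(BJ)/def2-SVP gave them, the barrier in electronic energy above the separated molecules in the gas phase is 22.4 kcal/mol at B3LYP-D3(BJ)/def2-SVP, 31.4 kcal/mol at B3LYP/6-31G(d) and 28.2 kcal/mol at B3LYP-D3(BJ)/def2-TZVP.

One question remains, and it concerns the two ends of the step: what lies between the pair of molecules on the left of the arrow and the pair on the right? For these two sides the calculation finds a reaction energy in electronic energy between the separate, relaxed molecules of the two sides at B3LYP-D3(BJ)/def2-SVP in the gas phase that comes to 1.7 kcal/mol. Next stands a reaction energy in electronic energy between the separate, relaxed molecules of the two sides at B3LYP/6-31G(d)//B3LYP-D3(BJ)/def2-SVP in the gas phase that comes to 2.8 kcal/mol. Last stands a reaction energy in electronic energy between the separate, relaxed molecules of the two sides at B3LYP-D3(BJ)/def2-TZVP//B3LYP-D3(BJ)/def2-SVP in the gas phase that comes to 3.4 kcal/mol.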